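`[CH:5]#[N+:8][NH-:7].CC(C)[C:9]1=[CH:4]CCC1`

Groups first: the ring alkene carbon C9 of the cyclopentene carries the group that varies, and C4 next to it carries only a hydrogen. In `CC(C)C1=CCCC1` that group is isopropyl; in `CC(=O)OCC1=CCCC1` it is acetoxymethyl. The partner in both is `[CH:5]#[N+:8][NH-:7]`, with C5 at one end and N7 at the other. The reaction as drawn for the isopropyl member: `[CH:5]#[N+:8][NH-:7].CC(C)[C:9]1=[CH:4]CCC1>>CC(C)[C@@:9]12CCC[C@@H:4]1[CH:5]=[N:8][NH:7]2`. Two bonds form, C5-C4 and N7-C9, C5-N8 drops from a triple to a double bond, and C4-C9 drops to a single bond. The change in structure sits directly on C9, an atom that gains a bond.

Now what one would expect from the structures. The forecaster expected the isopropyl group to be the better donor toward C9. The forecaster argued that the ester oxygen of the acetoxymethyl group would pull electrons away through the methylene. Against that, the forecaster reasoned that the two methyls of the isopropyl group would get in the way of N7 as it nears C9. It reasoned that the carbonyl oxygen could reach back to the hydrogen on N7 in a weak contact. The forecaster judged that these two points would outweigh the donor advantage of the isopropyl group. It expected the acetoxymethyl member to have the lower barrier, and it guessed a definite size for the gap.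

Unless the sentence names something else, read every energy as electronic energy at ωB97M-V/def2-TZVP on geometries from B3LYP-D3(BJ)/def2-SVP in the gas phase and every barrier as measured from the separated molecules. The blind forecast that the acetoxymethyl member would have the lower barrier holds: the barrier in electronic energy above the separated molecules at ωB97M-V/def2-TZVP//B3LYP-D3(BJ)/def2-SVP in the gas phase for the isopropyl member, 7.8 kcal/mol, is higher than that for the acetoxymethyl member, 5.7 kcal/mol. On the size of the gap, the blind forecast of 1.5 kcal/mol for the gap by which the acetoxymethyl member would lie below the other, both barriers taken in electronic energy above the separated molecules at ωB97M-V/def2-TZVP//B3LYP-D3(BJ)/def2-SVP in the gas phase, came out 0.6 kcal/mol too small, which counts as a hit. Set side by side, the barrier in electronic energy above the separated molecules at ωB97M-V/def2-TZVP//B3LYP-D3(BJ)/def2-SVP in the gas phase of the isopropyl member lies 2.1 kcal/mol above that of the acetoxymethyl member.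

On to the transition states. By bond order is meant the Wiberg bond order in the IAO basis, by charge the IAO charge, at B3LYP-D3(BJ)/def2-SVP. The group stands on C9. The next bond to ask about is N7-C9. N7-C9 at the transition state of the acetoxymethyl member, 2.41 Å, is shorter than that bond at the transition state of the isopropyl member, 2.54 Å. The other new bond is C5-C4, on the ring carbon next to C9. C5-C4 at the transition state of the isopropyl member, 2.26 Å, is shorter than that bond at the transition state of the acetoxymethyl member, 2.31 Å.

Now the charges on the atoms that the nitrogen-carbon bond joins. The charge on C9 at the transition state of the acetoxymethyl member, -0.01 e, is more negative than that at the transition state of the isopropyl member, 0.04 e. The charge on N7 at the transition state of the acetoxymethyl member, -0.37 e, is more positive than that at the transition state of the isopropyl member, -0.40 e. For the atoms of the carbon-carbon bond, the two members are about the same in the charge on C5 and the charge on C4, all at the transition state.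

How evenly do the two bonds come on in the acetoxymethyl member? C5-C4 and N7-C9 are about equally far along at the transition state of the acetoxymethyl member. And where on the path does the saddle point sit? The transition state is early in both members.

The isopropyl member ends in `CC(C)[C@@]12CCC[C@@H]1C=NN2`, the acetoxymethyl member in `CC(=O)OC[C@@]12CCC[C@@H]1C=NN2`. For the end of the step, The reaction energy in electronic energy between the separate, relaxed molecules of the two sides at ωB97M-V/def2-TZVP//B3LYP-D3(BJ)/def2-SVP in the gas phase for the acetoxymethyl member, -72.2 kcal/mol, is lower than that for the isopropyl member, -69.5 kcal/mol. Also worth keeping: the barrier in electronic energy above the separated molecules at B3LYP-D3(BJ)/def2-SVP in the gas phase for the isopropyl member, 4.0 kcal/mol, is higher than that for the acetoxymethyl member, 0.5 kcal/mol.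

Does the N7-C9 distance at the transition state go along with the barrier in this pair?

In this pair the lower barrier in electronic energy above the separated molecules at ωB97M-V/def2-TZVP//B3LYP-D3(BJ)/def2-SVP in the gas phase goes with the shorter N7-C9 distance at the transition state.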